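A: Take this reaction: `c1c(ccc(c1)Cl)/C=N/NC(=O)c1ccc(-c2nc3ccccc3n2C[C:5]#[CH:7])cc1.C1CCCC(C1)[N:6]=[N+:3]=[N-:9]>>C1CCCCC1[n:6]1[n:3][n:9][cH:7][c:5]1Cn1c(-c2ccc(cc2)C(N/N=C/c2ccc(Cl)cc2)=O)nc2ccccc21`. The forecaster thought of one thermal, uncatalysed step in which both new bonds would form.

B: What do the structures themselves say?

A: This is a cycloaddition of an azide to a terminal alkyne that gives the 1,5-triazole. C5 carries the methylene group that joins it to the benzimidazole nitrogen, and C7 carries only hydrogen. N6 bears the cyclohexyl ring, and N9 is the terminal nitrogen. C7-N9 and C5-N6 form. The forecaster saw the structures, the changing bonds, the method and the questions, and no number.

B: What did it make of the alkyne?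

A: The forecaster reasoned that the alkyne would be unactivated. It thought the methylene group would keep it apart from the heteroaryl ring, with only a mild inductive pull and no conjugative help.

B: And the azide?

A: The forecaster judged the cyclohexyl azide to be an electron-rich alkyl azide, and it argued that neither partner would offer a strong orbital match. The bending of azide and alkyne out of linearity should make up the main cost.

B: Would the orientation add anything?

A: The forecaster reasoned that the cyclohexyl group would come close to the methylene substituent, and it expected a small penalty from that.

B: What about the two forming bonds?

A: The forecaster reasoned that the substituted nitrogen N6 would run slightly ahead of the terminal nitrogen N9. It argued that the groups at C5 and N6 would hold that bond back and narrow the difference. It expected C5-N6 to be the shorter of the two and C7-N9 the longer.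

B: How high is the barrier in the calculation?

A: Structures and energies rest on the neural network potential OrbMol v2. The potential was built to copy ωB97M-V/def2-TZVPD. A small network taught on like steps at the potential's target DFT level corrected both geometries and energies. Gas-phase electronic energy is meant, measured from the partners' complex. The computation yields a barrier that comes to 22.6 kcal/mol. The blind forecast of 23.0 kcal/mol for the barrier came out 0.4 kcal/mol too high. Just one starting conformer and arrangement of the partners was followed.

B: And the step as a whole?

A: Overall it comes to a reaction energy of -73.0 kcal/mol, between the two end minima.

B: How far have the bonds changed at the transition state?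

A: The charges and the Wiberg bond orders were taken from GFN2-xTB. The two new bonds stand with a C7-N9 bond order of 0.28 at the saddle and a C5-N6 bond order of 0.22. The alkyne and azide bonds come with a C7-C5 bond order of 2.59, an N6-N3 bond order of 1.53 and an N3-N9 bond order of 2.01.

B: Does charge move between the partners?

A: The substrate has given up electron density at the saddle point, and the cyclohexyl azide has taken up electron density at the saddle point.

B: Where do C7-N9 and C5-N6 stand in the product?

A: The ring there has C7-N9 at 1.35 Å at the product end and C5-N6 at 1.36 Å at the product end.

B: And the lengths at the transition state?

A: The computed structure shows a C7-N9 separation of 2.11 Å at the saddle. The forecast of 2.15 Å for C7-N9 came out 0.04 Å too long. Next comes C5-N6 at 2.18 Å at the transition state. The forecast of 2.10 Å for C5-N6 proved 0.08 Å too short. The guess that C5-N6 would run ahead and be the shorter of the two did not hold.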